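I start at the reactant end of the path, where the two partners are still the molecules I weigh out: the sulfide `CC[S:4]C` and the peracid `FC(F)(F)[C:8](=[O:7])[O:3][OH:5]`. S4 is the sulfur, and it carries an ethyl group and a methyl group. In the peracid, C8 holds the trifluoromethyl group, O7 as a carbonyl oxygen, and O3, and the chain runs on from O3 to O5 and ends at H5. The whole change as drawn is `CC[S:4]C.FC(F)(F)[C:8](=[O:7])[O:3][OH:5]>>CC[S@:4](C)=[O:5].FC(F)(F)[C:8]([OH:7])=[O:3]`. As drawn, from left to right, this step is an oxidation of a sulfide or thiophene at sulfur by a peracid.

Now I read off the bookkeeping, one atom at a time. O5 leaves O3 and ends up on S4, so S4-O5 forms and O5-O3 breaks. H5 leaves O5 and ends up on O7, so H5-O7 forms and O5-H5 breaks. At C8 the two oxygens swap roles: C8-O7 drops to a single bond and O3-C8 rises to a double bond. The sulfur keeps its ethyl and methyl groups, and the carbon keeps its trifluoromethyl group. What I want from the calculation is where along the way each of these changes happens, and how much energy the trip costs.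

The level is B3LYP-D3(BJ)/def2-SVP in the gas phase and the energies are given in electronic energy, unless something else is named; a barrier is counted from the complex of the two partners. The bond orders are of Wiberg's kind, in the IAO basis and the charges are IAO charges.

Start with S4 and O5, the pair that has to join, and with O3, which has to let go. 2% into the stretch of the path in which the bonds change, the electronic energy at B3LYP-D3(BJ)/def2-SVP in the gas phase stands at 8.9 kcal/mol above the complex of the two partners; S4-O5 is 2.53 Å long (bond order 0.14), H5-O7 is 1.90 Å long (0.06), O5-H5 is 0.99 Å long (0.77), O5-O3 is 1.53 Å long (0.83).

How high is the climb from the complex? The calculation gives a barrier of 10.5 kcal/mol in electronic energy above the complex of the two partners at B3LYP-D3(BJ)/def2-SVP in the gas phase. Beside it stands a barrier of 15.9 kcal/mol in electronic energy above the complex of the two partners at ωB97M-V/def2-TZVP//B3LYP-D3(BJ)/def2-SVP in the gas phase.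

Where along the stretch does the top of that climb lie? The transition state comes at 21% of the stretch of the path in which the bonds change. How far have the bonds come there? Judged by how far the bond changes have come at the transition state, 17% on average (under 40% early, over 60% late), the transition state is early; the per cent of the stretch says where it lies on the way, which is another measure. And how does O5-H5 compare with the other bonds at that top? At the transition state, O5-O3 is further along than O5-H5, and at the transition state, S4-O5 is further along than O5-H5. The path runs in one stage.

Do S4-O5, O5-O3, O5-H5 and H5-O7 change together or one after the other? Along the path O5-O3 changes before O5-H5, and along the path S4-O5 changes before H5-O7. O5 has two bonds to lose, and H5 has a new partner to find. For the hydrogen, along the path H5-O7 and O5-H5 change together.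

Where along the stretch does each bond reach the middle of its change? O5-O3 reaches half of its change at 31% of the stretch of the path in which the bonds change, and S4-O5 reaches half of its change at 42% of that stretch. H5-O7 reaches half of its change at 91% of that stretch, and O5-H5 reaches half of its change at 93% of that stretch.

Now move on to O5-H5 and H5-O7, the bonds on the hydrogen, with S4-O5 and O5-O3 alongside. 77% into the stretch of the path in which the bonds change, the electronic energy at B3LYP-D3(BJ)/def2-SVP in the gas phase stands at 5.3 kcal/mol below the complex of the two partners; S4-O5 is 1.66 Å long (bond order 0.94), H5-O7 is 1.70 Å long (0.20), O5-H5 is 1.06 Å long (0.64), O5-O3 is 2.30 Å long (0.06). The point at 77% of that stretch is not the path's end: its energy stands 40.8 kcal/mol above the minimum at the product end of the path. The step as a whole has a -46.1 kcal/mol reaction energy in electronic energy between the minima at the two ends of the path at B3LYP-D3(BJ)/def2-SVP in the gas phase. The def2-SVP basis is too small for the bonds of oxidised sulfur. For steps of this kind the more reliable ωB97M-V/def2-TZVP puts the reaction energy about 10 kcal/mol lower than B3LYP-D3(BJ)/def2-SVP does, which would make it about -56 kcal/mol for this step.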